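Start from the reactant as drawn, `N#Cc1ccc(/[CH:6]=[CH:8]\[O:3][CH2:4][CH:2]=[CH2:9])cc1`. An oxygen atom, O3, joins two arms. One arm is a vinyl unit, C8 next to the oxygen and C6 at the outer end, and C6 carries a benzene ring with a cyano group at the position opposite. The other arm is an allyl unit: the methylene C4 on the oxygen, then C2, then the terminal methylene C9. The aryl group and the oxygen stand on the same side of the vinyl double bond.

Which bonds must change to reach `N#Cc1ccc([C@H:6]([CH2:9][CH:2]=[CH2:4])[CH:8]=[O:3])cc1`? C6-C9 forms and O3-C4 breaks. C8-O3 rises to a double bond, giving the aldehyde, and C4-C2 rises to a double bond. C6-C8 drops to a single bond, and so does C2-C9. At the transition state the reacting atoms make a ring of six atoms in a chair shape. C6 ends as a stereocentre bearing the aryl group, the aldehyde carbon and the new allyl chain.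

What would one expect from the structures alone? The forecaster reasoned that the shift would run in a single stage with no intermediate. It reasoned that the break at the ether oxygen should come sooner than the join of the two terminal carbons, since the emerging carbonyl would be stabilised while the distant carbons would still overlap weakly. The forecaster thought that the cyano-bearing aryl group on C6 could support negative charge there, which should strengthen this order. The forecaster judged the reaction strongly exothermic, so the transition state was expected to be early. For the barrier, the forecaster assumed that the aryl group at the vinyl terminus would bring the value down from that of an unsubstituted ether, and that the cyano group would add a further lowering.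

Two conventions are needed to follow the path. On energies, unless something else is named, an energy here is an electronic energy at B3LYP-D3(BJ)/def2-SVP in the gas phase, and a barrier is counted from the minimum at the reactant end of the path. On the bonds, the bond orders are of Wiberg's kind, in the IAO basis and the charges are IAO charges.

Where do the two terminal carbons and the ether bond stand on the way up? 26% into the stretch of the path in which the bonds change, the electronic energy at B3LYP-D3(BJ)/def2-SVP in the gas phase stands at 23.8 kcal/mol above the minimum at the reactant end of the path; C6-C9 is 2.60 Å long (bond order 0.14), O3-C4 is 1.84 Å long (0.55).

How high is the top? The climb comes out as a 25.7 kcal/mol barrier in electronic energy above the minimum at the reactant end of the path at B3LYP-D3(BJ)/def2-SVP in the gas phase. Beside it stands a 31.7 kcal/mol barrier in electronic energy above the minimum at the reactant end of the path at ωB97M-V/def2-TZVP//B3LYP-D3(BJ)/def2-SVP in the gas phase. On that height, the blind forecast of 27.0 kcal/mol for the barrier in electronic energy above the minimum at the reactant end of the path at B3LYP-D3(BJ)/def2-SVP in the gas phase came out 1.3 kcal/mol too high, which counts as a hit.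

Where along the stretch does the top lie? The transition state comes at 39% of the stretch of the path in which the bonds change. The blind forecast that the transition state would be early does not hold: judged by how far the bond changes have come, the transition state is central.

Do the two bonds change as a pair or one after the other? O3-C4 is half changed at 32% of the stretch of the path in which the bonds change, and C6-C9 is half changed at 60% of that stretch. Now the sequence: the blind forecast that O3-C4 would change before C6-C9 along the path holds: along the path O3-C4 changes before C6-C9.

What remains to be looked at is the product end, where the new carbon-carbon contact and the old ether contact can be read once again. 96% into the stretch of the path in which the bonds change, the electronic energy at B3LYP-D3(BJ)/def2-SVP in the gas phase stands at 0.7 kcal/mol above the minimum at the reactant end of the path; C6-C9 is 1.69 Å long (bond order 0.86), O3-C4 is 2.52 Å long (0.03).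

As to the number of stages, the blind forecast that the path would run in one stage holds: the path has a single stage.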